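Start with the ring of the reacting atoms: at the saddle point of this step it has six members in a chair, and you find all six in the reaction as drawn, `CN(C)C(=O)[C:7](=[CH2:3])[CH2:8][O:1][C:6](N(C)C)=[S:5]>>CN(C)C(=O)[C:7]([CH2:3][S:5][C:6](N(C)C)=[O:1])=[CH2:8]`. The step drawn here, read from left to right, is a concerted [3,3] rearrangement of an O-allylic thiono compound to the S-allylic thiolo compound. Which atoms are they? In the reactant, the methylene carbon C8 holds O1, and O1 is bound to C6, the carbon that is double-bonded to S5 and also carries a dimethylamino group. C8 is attached to C7, which carries a dimethylamide group and is double-bonded to the terminal methylene carbon C3. S5 and C3 share no bond in the reactant. What is new in the product? C3 now bears S5 through the new S5-C3 bond, and the O1-C8 bond is lost. C6 now bears O1 as a carbonyl oxygen: C6-O1 rises to a double bond, and S5-C6 drops to a single bond. C8 is now the terminal methylene carbon: C8-C7 rises to a double bond, and C7-C3 drops to a single bond. One level throughout, B3LYP-D3(BJ)/def2-SVP, geometries and harmonic frequencies included; 298.15 K, an ideal gas at 1 atm; in this class one molecule passes through the saddle point; each barrier is taken from the reactant at its lowest located minimum. Zero-point energy, thermal enthalpy and entropy all change on the way up; the first two changes, and minus the temperature times the third, make the electronic barrier a free energy of activation. This step's barrier is 28.9 kcal/mol in electronic energy and 27.0 kcal/mol in free energy: a correction of -1.9 kcal/mol. Four in five of 236 counted steps of the class show a correction from -1.6 kcal/mol to -0.1 kcal/mol, median -0.9 kcal/mol; this step's correction lies under that range. The rule to carry over: electronic barrier less 0.9 kcal/mol gives the barrier in free energy, within 0.8 kcal/mol for at least four in five counted steps. The rule's answer for this step is 28.0 kcal/mol, the calculated barrier 27.0 kcal/mol; they part by 1.0 kcal/mol: outside the margin.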